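`C/[N+:8]([CH2-:3])=[CH:6]/C#N.CC(=O)[C:5](C)=[CH2:1]>>CC(=O)[C@:5]1(C)[C@@H:6](C#N)[N:8](C)[CH2:3][CH2:1]1`

`C/[N+:8]([CH2-:3])=[CH:6]/C#N.C[C:5](C#N)=[CH2:1]>>C[N:8]1[CH2:3][CH2:1][C@@:5](C)(C#N)[C@@H:6]1C#N`

The two reactions shown share their class: either one, taken from left to right as drawn, is a 1,3-dipolar cycloaddition of an azomethine ylide to an alkene.

In the acetyl member and the cyano member alike, the same azomethine ylide stands on the left-hand side: N8 carries a positive charge and a methyl group, C3 is a methylene end with a negative charge, and C6 carries a hydrogen and a cyano group. Beside it stands an alkene in which the terminal methylene carbon C1 is doubly bonded to C5, and C5 also carries a methyl group. Each right-hand side is one neutral molecule with a five-membered ring that contains one nitrogen. The ring runs N8, C3, C1, C5, C6 and back to N8. Two bonds are new on the right-hand side: C6-C5 forms, and C3-C1 forms. C5-C1 drops to a single bond, the carbon-nitrogen double bond of the ylide is drawn as a single bond, and the formal charges are gone. The one group that is changed is an acetyl group in the acetyl member and a cyano group in the cyano member. On each side it is bonded directly to C5, an atom whose bonds change: an alkene carbon on the left-hand side, a ring carbon on the right-hand side.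

Right-hand side less left-hand side, taken between the separate, relaxed molecules of the two sides: that is either member's reaction energy; a difference of 1.0 kcal/mol or less is too close to call; above that, the lower reaction energy is the more negative or less positive one; what is compared throughout is the reaction energy at B3LYP-D3(BJ)/def2-SVP in the gas phase; the structures of reactants and products were optimised once, at B3LYP-D3(BJ)/def2-SVP, and their harmonic frequencies come from that level too; each free energy is that of ideal gases at 1 atm and 298.15 K; both reactions join two molecules into one; the entropy lost with the free motion of two molecules enters only the free energy, with a plus sign. In electronic energy the reaction energy of the acetyl member is -54.1 kcal/mol and that of the cyano member -52.3 kcal/mol; the acetyl member's reaction energy is the lower of the two, by 1.8 kcal/mol. The reaction energies in free energy are -34.9 kcal/mol (the acetyl member) and -33.4 kcal/mol (the cyano member); the difference comes to 1.5 kcal/mol, and the lower value belongs to the acetyl member. The cyano member's reaction energy less the acetyl member's equals the energy of an exchange on paper, in which the cyano member's reaction runs forwards and the acetyl member's backwards. From electronic energy to free energy, +19.2 kcal/mol is the shift of the acetyl member's reaction energy and +18.9 kcal/mol that of the cyano member's: the difference goes from +1.8 kcal/mol to +1.5 kcal/mol, a change of 0.3 kcal/mol. From 354 reactions of this class 381 pairs were formed and counted: a reaction energy shifts by 18.6 kcal/mol in the median, a difference by 0.5 kcal/mol (sizes only); eight in ten differences change by 1.0 kcal/mol at most; a lower member is named in electronic energy in 298 pairs; in free energy that member stays lower in 278, gives way in none, and the call is too close in 20; that count includes this pair. For a pair of the class that was not counted, the difference in free energy can be put equal to the one in electronic energy, a rule that is off by 1.0 kcal/mol or less eight times out of ten; the lower member stays the lower in 278 of 298 pairs that can be ranked; for a single reaction energy the median shift is 18.6 kcal/mol, two times the difference's 0.5 kcal/mol or more; the 1.0 kcal/mol reflects how the differences scatter, not how accurate the harmonic treatment is. The rule, applied to this pair, misses by 0.3 kcal/mol, within the 1.0 kcal/mol allowed; and the acetyl member keeps the lower reaction energy from electronic energy to free energy.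

How often such an estimate holds was counted on some computed cases of the class; for further cases it may hold less often.

With the geometries unchanged, a better level, ωB97M-V/def2-TZVP, gives electronic reaction energies of -61.4 kcal/mol for the acetyl member and -60.3 kcal/mol for the cyano member.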